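`CC(=O)[CH:7]=[N+:4]=[N-:9].C[C:2](C1CC1)=[S:8]`

Which of the two new bonds gets ahead in this step, C7-S8 or N9-C2, or does neither?

Here is the step as drawn: `CC(=O)[CH:7]=[N+:4]=[N-:9].C[C:2](C1CC1)=[S:8]>>CC(=O)[C@H:7]1[N:4]=[N:9][C@@:2](C)(C2CC2)[S:8]1`.

The step drawn here, read from left to right, is a 1,3-dipolar cycloaddition of a diazo compound to a thiocarbonyl group.

Partner A is `CC(=O)[CH:7]=[N+:4]=[N-:9]`, which bears N4, C7 and N9, and partner B is `C[C:2](=[S:8])C1CC1`, which bears C2 and S8.

Start with the drawing. C7 carries one hydrogen and the carbonyl group, and it is joined to N4, which is joined in turn to the end nitrogen N9. C2 carries a methyl group and a cyclopropyl ring and is doubly bonded to S8. Two bonds form: C7-S8 and N9-C2. So C7 goes to the sulfur and N9 goes to the carbon. The drawn product has a five-membered ring. C7-N4 drops to a single bond, and S8-C2 drops to a single bond. The carbonyl group and the cyclopropyl ring are drawn unchanged on the outside of that ring.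

The drawing leaves the real questions open. How many stages does the path have? How far has each new bond come at the transition state? Which partner gives electrons, and what does it cost to bend each partner into shape? How high is the barrier, and where does the step end?

At the transition state the reacting atoms form a ring of five atoms, and the arrangement is s-cis: the carbonyl oxygen stands on the same side of its bond to C7 as the double bond C7-N4. The saddle point shows lengths of 2.42 Å for C7-S8 and 2.09 Å for N9-C2 at the transition state. The product end of the path has C7-S8 measuring 1.85 Å at the product end of the path and N9-C2 measuring 1.48 Å.

A note on terms before going on: the bond orders are of Wiberg's kind, in the IAO basis and the charges are IAO charges, at B3LYP-D3(BJ)/def2-SVP. The bond order of C7-S8 at the transition state, 0.37, and that of N9-C2, 0.39, are about the same. C7-S8 stands at 38% of its change in bond order at the transition state, and N9-C2 stands at 39% of its change in bond order. N9-C2 and C7-S8 are about equally far along at the transition state, with a synchronicity of 0.99 at the transition state. Along the path C7-S8 and N9-C2 change together, and the path has a single stage. The two forming bonds have made 39% of their change in bond order on average at the transition state, and this is an early transition state.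

And the bonds already in place, C7-N4, S8-C2 and N4-N9? The saddle point has a C7-N4 bond order of 1.28 at the transition state, an S8-C2 bond order of 1.41 and an N4-N9 bond order of 2.24.

Which partner gives electrons? Partner A has given up 0.10 e of charge at the transition state, and partner B has taken up 0.10 e of charge at the transition state.

Now the energies, with their convention: the level is ωB97M-V/def2-TZVP//B3LYP-D3(BJ)/def2-SVP in the gas phase and the energies are given in electronic energy, unless something else is named; a barrier is counted from the complex of the two partners. The frontier orbitals come next. The gap from the HOMO of partner A to the LUMO of partner B at B3LYP-D3(BJ)/def2-SVP, 5.0 eV, is larger than the gap from the HOMO of partner B to the LUMO of partner A at B3LYP-D3(BJ)/def2-SVP, 3.9 eV.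

What does the bending cost? The electronic distortion energy of partner A at B3LYP-D3(BJ)/def2-SVP in the gas phase, 21.4 kcal/mol, is larger than that of partner B, 7.8 kcal/mol. Against that cost stands an electronic interaction energy of -21.8 kcal/mol between the two distorted partners at the transition state at B3LYP-D3(BJ)/def2-SVP in the gas phase.

How high is the step itself? The calculation gives a barrier of 17.1 kcal/mol in electronic energy above the complex of the two partners at ωB97M-V/def2-TZVP//B3LYP-D3(BJ)/def2-SVP in the gas phase.

Where does it end? The path closes with a -16.9 kcal/mol reaction energy in electronic energy between the minima at the two ends of the path at ωB97M-V/def2-TZVP//B3LYP-D3(BJ)/def2-SVP in the gas phase.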